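`C=CC[N+:3](=[CH2:1])[O-:9].CO[C:7](C)=[CH2:8]`

Look at the bonds before anything else. C1-C8 forms and O9-C7 forms, and these two new bonds join `C=CC[N+:3](=[CH2:1])[O-:9]` to `[CH2:8]=[C:7](C)OC`. What else changes as drawn? C1-N3 drops to a single bond, and C8-C7 drops to a single bond. The product `C=CC[N:3]1[CH2:1][CH2:8][C@@:7](C)(OC)[O:9]1` holds a ring made of C1, N3, O9, C7 and C8, and you can trace it atom by atom in `C=CC[N+:3](=[CH2:1])[O-:9].CO[C:7](C)=[CH2:8]>>C=CC[N:3]1[CH2:1][CH2:8][C@@:7](C)(OC)[O:9]1`. At the saddle point the reacting atoms form a ring of five atoms, and its shape is endo. Endo and exo go by the alkene's methyl group here, and not by its ether group.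

Now the question you came for: how high is the barrier? Before you write a number down, ask a second question: a barrier in which kind of energy? One saddle point can carry several numbers, each of them correct. You need a convention, and here it is: barriers are counted from the separated molecules; unless something else is named they are given in electronic energy, in the gas phase, at ωB97M-V/def2-TZVP//B3LYP-D3(BJ)/def2-SVP.

With that settled, the calculation gives a 13.5 kcal/mol barrier in electronic energy above the separated molecules at ωB97M-V/def2-TZVP//B3LYP-D3(BJ)/def2-SVP in the gas phase. This is the bare climb on the energy surface.

What does the zero-point energy do to it? The vibrations of the optimised structures answer: going from electronic energy to electronic energy with zero-point energy at B3LYP-D3(BJ)/def2-SVP in the gas phase raises the barrier, counted from the separated molecules, by 1.3 kcal/mol. For this kind of energy you then have a 14.8 kcal/mol barrier in electronic energy with zero-point energy above the separated molecules at ωB97M-V/def2-TZVP//B3LYP-D3(BJ)/def2-SVP in the gas phase.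

The enthalpy of activation is the difference in heat content between the saddle point and the starting molecules, thermal energy of motion included. The computed value is a 14.3 kcal/mol barrier in enthalpy above the separated molecules at ωB97M-V/def2-TZVP//B3LYP-D3(BJ)/def2-SVP in the gas phase. Seen from the starting kind of energy, going from electronic energy to enthalpy at B3LYP-D3(BJ)/def2-SVP in the gas phase moves the barrier, counted from the separated molecules, by 0.7 kcal/mol, which counts as about the same.

And the free energy? Here you meet a different size of change: going from electronic energy to free energy (harmonic, 1 atm) at B3LYP-D3(BJ)/def2-SVP in the gas phase raises the barrier, counted from the separated molecules, by 14.1 kcal/mol. The number to quote in that kind is a 27.7 kcal/mol barrier in free energy (harmonic, 1 atm) above the separated molecules at ωB97M-V/def2-TZVP//B3LYP-D3(BJ)/def2-SVP in the gas phase.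

Does the standard state matter? Change it and you read a 25.8 kcal/mol barrier in free energy (harmonic, 1 M) above the separated molecules at ωB97M-V/def2-TZVP//B3LYP-D3(BJ)/def2-SVP in the gas phase.

One choice remains, the treatment of the low modes. Which number do you get when they are handled after Grimme? In the one standard state the result is a 26.3 kcal/mol barrier in free energy (low modes after Grimme, 1 M) above the separated molecules at ωB97M-V/def2-TZVP//B3LYP-D3(BJ)/def2-SVP in the gas phase. In the other, the same saddle point shows a 28.2 kcal/mol barrier in free energy (low modes after Grimme, 1 atm) above the separated molecules at ωB97M-V/def2-TZVP//B3LYP-D3(BJ)/def2-SVP in the gas phase.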